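What the forecaster could not see was any number from the calculation; what it could see was the drawn structures and the bonds that change. The step as drawn is `Fc1ccc([C:9]#[N+:4][CH2-:3])cc1.C[Se][CH:6]=[CH2:8]>>C[Se][C@@H:6]1[C:9](c2ccc(F)cc2)=[N:4][CH2:3][CH2:8]1`. As drawn, from left to right, this step is a 1,3-dipolar cycloaddition of a nitrile ylide to an alkene. Partner A is `[CH2-:3][N+:4]#[C:9]c1ccc(F)cc1`, which bears C3, N4 and C9, and partner B is `[CH2:8]=[CH:6][Se]C`, which bears C6 and C8.

Reading the drawing, N4 sits between C3 and C9 in partner A, with a positive charge on N4 and a negative charge on C3. C9 carries the fluorophenyl ring. In partner B, C6 carries the methylselenyl group and C8 is the methylene end. The new bonds are C9-C6 and C3-C8, and C6-C8 drops to a single bond. The product is a five-membered ring that holds a carbon-nitrogen double bond.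

The forecaster reasoned that electrons would flow from the filled orbital of the ylide into the empty orbital of the alkene. It judged that the methylselenyl group would raise that empty orbital somewhat, and it expected a reactive ylide to cross the barrier even with this less than ideal partner. It reasoned that C3 and C8 should carry the largest coefficients in those two orbitals (probably a mistake, as the usual picture of a nitrile ylide and a donor-substituted alkene puts them on C9 and C6), so C3-C8 should be the short bond at the transition state. On the same premise, the forecaster expected a weaker orbital match between C9 and C6, so C9-C6 should stay the long bond. Two new sigma bonds made from a high-energy dipole should make the step strongly exothermic, so the transition state should come early.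

The first thing a synthetic chemist asks is how high the climb to the new ring is. Here the level is ωB97X-D/def2-TZVP//B3LYP-D3(BJ)/def2-SVP in the gas phase, energies are told in electronic energy and a barrier is measured from the separated molecules, save where something else is named. One set of structures, the saddle point and the minima on both sides as optimised at B3LYP-D3(BJ)/def2-SVP, gives a barrier in electronic energy above the separated molecules in the gas phase of 4.6 kcal/mol at B3LYP-D3(BJ)/def2-SVP, 12.8 kcal/mol at B3LYP/6-31G(d), 6.2 kcal/mol at M06-2X/6-31G(d), 7.9 kcal/mol at ωB97M-V/def2-TZVP and 9.2 kcal/mol at ωB97X-D/def2-TZVP. The blind forecast of 9.0 kcal/mol for the barrier in electronic energy above the separated molecules at ωB97X-D/def2-TZVP//B3LYP-D3(BJ)/def2-SVP in the gas phase turned out 0.2 kcal/mol too low, which counts as a hit. Split into what it costs to bend the partners and what they return, the 14.0 kcal/mol of electronic energy to distort partner A, the 5.4 kcal/mol of electronic energy to distort partner B and the electronic interaction energy of -14.8 kcal/mol between them add up to the barrier of 4.6 kcal/mol in electronic energy above the separated molecules at B3LYP-D3(BJ)/def2-SVP in the gas phase. The whole step carries a -76.5 kcal/mol reaction energy between the separate, relaxed molecules of the two sides, in electronic energy at ωB97X-D/def2-TZVP//B3LYP-D3(BJ)/def2-SVP in the gas phase.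

Now for the structure at the top of the climb. It is a saddle point with a single imaginary frequency of 377i cm-1, and the path has a single stage. The optimised structure has C9-C6 at 2.41 Å at the transition state. The forecast of 2.55 Å for C9-C6 turned out 0.14 Å too long, which counts as a hit. The other new bond stands with C3-C8 at 2.45 Å. The forecast of 2.15 Å for C3-C8 turned out 0.30 Å too short. For comparison, the finished ring has C9-C6 at 1.52 Å at the product end of the path and C3-C8 at 1.54 Å.

For the bonds themselves, the bond orders are of Wiberg's kind, in the IAO basis and the charges are IAO charges, at B3LYP-D3(BJ)/def2-SVP. The two new bonds show a C9-C6 bond order of 0.23 at the transition state and a C3-C8 bond order of 0.26. Of the bonds already present, the calculation has a C6-C8 bond order of 1.68 and a C3-N4 bond order of 1.42. Put as progress, C9-C6 stands at 22% of its change in bond order, and C3-C8 stands at 26% of its change in bond order. On average the two forming bonds stand at 24% of their change in bond order. The blind forecast that the transition state would be early holds: this is an early transition state.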